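Before anything is claimed, what sits where in `O=C[CH2:7][C@H:6](c1ccco1)[O:3][CH:4]=[O:2]>>O=C/[CH:7]=[CH:6]/c1ccco1.[O:3]=[CH:4][OH:2]`? C7 carries H7 and the aldehyde group; C6 carries the furan ring and O3 of the formate group. Which bonds have to change? H7-O2 forms, while H7-C7 and C6-O3 break. C7-C6 rises to a double bond, O3-C4 rises to a double bond, and C4-O2 drops to a single bond. At the transition state the reacting atoms form a ring of six atoms.

The step drawn here, read from left to right, is an ester pyrolysis (syn elimination of an acid from a carboxylic or carbonic ester).

What should set the height of the barrier? The forecaster reasoned that breaking a carbon-hydrogen bond and a carbon-oxygen bond at once would be the main cost. The forecaster reasoned that the aldehyde carbonyl next to C7 would make H7 acidic. The furan ring on C6 should stabilise positive character there. Both effects should bring the barrier below that of a plain alkyl formate. And the products? The forecaster expected the extended conjugation of the product to help, but it judged that the separate products would still lie above the reactant in electronic energy.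

How high is the saddle point, then? Energies are given in electronic energy at ωB97M-V/def2-TZVP//B3LYP-D3(BJ)/def2-SVP in the gas phase and a barrier is counted from the reactant at its lowest located minimum, unless something else is named. The calculation finds a barrier that comes to 39.8 kcal/mol above the reactant at its lowest located minimum, in electronic energy at ωB97M-V/def2-TZVP//B3LYP-D3(BJ)/def2-SVP in the gas phase. The blind forecast of 41.0 kcal/mol for the barrier in electronic energy above the reactant at its lowest located minimum at ωB97M-V/def2-TZVP//B3LYP-D3(BJ)/def2-SVP in the gas phase came out 1.2 kcal/mol too high, which counts as a hit.

What does that bare figure leave out? Zero-point energy brings a barrier that comes to 35.8 kcal/mol above the reactant at its lowest located minimum, in electronic energy with zero-point energy at ωB97M-V/def2-TZVP//B3LYP-D3(BJ)/def2-SVP in the gas phase. Enthalpy comes next, with a barrier that comes to 35.7 kcal/mol above the reactant at its lowest located minimum, in enthalpy at ωB97M-V/def2-TZVP//B3LYP-D3(BJ)/def2-SVP in the gas phase.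

The free energy of activation is the free-energy difference between the saddle point and the reactant, the quantity that enters a rate expression. The harmonic treatment offers a barrier that comes to 36.3 kcal/mol above the reactant at its lowest located minimum, in free energy (harmonic, 1 atm) at ωB97M-V/def2-TZVP//B3LYP-D3(BJ)/def2-SVP in the gas phase. A change of standard state brings a barrier that comes to 36.3 kcal/mol above the reactant at its lowest located minimum, in free energy (harmonic, 1 M) at ωB97M-V/def2-TZVP//B3LYP-D3(BJ)/def2-SVP in the gas phase. Does the treatment of low modes count? It leads to a barrier that comes to 36.0 kcal/mol above the reactant at its lowest located minimum, in free energy (low modes after Grimme, 1 atm) at ωB97M-V/def2-TZVP//B3LYP-D3(BJ)/def2-SVP in the gas phase. Its partner in the other standard state is a barrier that comes to 36.0 kcal/mol above the reactant at its lowest located minimum, in free energy (low modes after Grimme, 1 M) at ωB97M-V/def2-TZVP//B3LYP-D3(BJ)/def2-SVP in the gas phase.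

Does the figure depend on the method? Level after level on the same structures (the saddle point and the minima on both sides, from B3LYP-D3(BJ)/def2-SVP), the barrier in electronic energy above the reactant at its lowest located minimum in the gas phase reads 32.0 kcal/mol at B3LYP-D3(BJ)/def2-SVP, 44.6 kcal/mol at M06-2X/6-31G(d), 41.9 kcal/mol at M06-2X/def2-TZVP, 38.9 kcal/mol at ωB97X-D/def2-SVP and 39.8 kcal/mol at ωB97M-V/def2-TZVP. How far does each stand from the level of the geometry? To begin with, set against B3LYP-D3(BJ)/def2-SVP, M06-2X/6-31G(d)//B3LYP-D3(BJ)/def2-SVP raises the barrier, counted from the reactant at its lowest located minimum, by 12.6 kcal/mol; both barriers are in electronic energy in the gas phase. Then, set against B3LYP-D3(BJ)/def2-SVP, M06-2X/def2-TZVP//B3LYP-D3(BJ)/def2-SVP raises the barrier, counted from the reactant at its lowest located minimum, by 9.9 kcal/mol; both barriers are in electronic energy in the gas phase. Finally, set against B3LYP-D3(BJ)/def2-SVP, ωB97X-D/def2-SVP//B3LYP-D3(BJ)/def2-SVP raises the barrier, counted from the reactant at its lowest located minimum, by 6.9 kcal/mol; both barriers are in electronic energy in the gas phase.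

And a continuum medium? The barrier, counted from the reactant at its lowest located minimum, moves by 0.5 kcal/mol on the way from the gas phase into a conductor-like polarizable continuum model of acetonitrile, at B3LYP-D3(BJ)/def2-SVP, in electronic energy: the two values count as about the same; the barrier, counted from the reactant at its lowest located minimum, moves by 0.0 kcal/mol on the way from the gas phase into the SMD (solvation model based on density) continuum model of acetonitrile, at B3LYP-D3(BJ)/def2-SVP, in electronic energy: the two values count as about the same. Next, the barrier, counted from the reactant at its lowest located minimum, moves by 0.3 kcal/mol on the way from the gas phase into a conductor-like polarizable continuum model of toluene, at B3LYP-D3(BJ)/def2-SVP, in electronic energy: the two values count as about the same; the barrier, counted from the reactant at its lowest located minimum, moves by 0.2 kcal/mol on the way from the gas phase into the SMD (solvation model based on density) continuum model of toluene, at B3LYP-D3(BJ)/def2-SVP, in electronic energy: the two values count as about the same.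

Where does the step lead? The path closes with a -3.5 kcal/mol reaction energy between the minima at the two ends of the path, in electronic energy at ωB97M-V/def2-TZVP//B3LYP-D3(BJ)/def2-SVP in the gas phase. A second level records a -11.1 kcal/mol reaction energy between the minima at the two ends of the path, in electronic energy at B3LYP-D3(BJ)/def2-SVP in the gas phase. The separated molecules show a 9.7 kcal/mol reaction energy between the separate, relaxed molecules of the two sides, in electronic energy at ωB97M-V/def2-TZVP//B3LYP-D3(BJ)/def2-SVP in the gas phase. The blind forecast of 6.0 kcal/mol for the reaction energy in electronic energy between the separate, relaxed molecules of the two sides at ωB97M-V/def2-TZVP//B3LYP-D3(BJ)/def2-SVP in the gas phase came out 3.7 kcal/mol too low.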